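Which bonds have to be made and broken in `CCCC(C)(C)[S@H+:2][SiH2-:6]>>CCCC(C)(C)[S:2][SiH3:6]`? As drawn, from left to right, this step is a shift of a hydrogen from sulfur to silicon in the Lewis adduct of a silylene with a single thiol molecule, the second half of the insertion into the S-H bond, computed in the gas phase. You make Si6-H2 as a new bond, and S2-H2 breaks. What does the left side look like? S2 carries a formal positive charge and three bonds: one to H2, one to Si6, and one to a carbon bearing two methyl groups and a propyl chain. Si6 carries a formal negative charge and has three bonds: one to S2 and one to each of its two hydrogens. And the right side? Neither atom carries a formal charge there. S2 has two bonds, one to that same carbon and one to Si6. Si6 has four bonds: to S2, to the former H2 and to the two hydrogens it had on the left. Count the formal charges on each side and you get zero for both.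

A solvent model enters by single points alone, on the geometries optimised in the gas phase; the barriers told here are electronic energies, all at B3LYP-D3(BJ)/def2-SVP; the zero of every barrier is the reactant at its lowest located minimum. This step's barrier stands at 18.8 kcal/mol in the gas phase and at 22.9 kcal/mol in a conductor-like polarizable continuum model of acetonitrile, a shift of +4.1 kcal/mol with the change of medium. Looking at all 141 counted steps of this class, the median shift of the barrier is +3.7 kcal/mol; eight of ten lie between +2.8 kcal/mol and +4.6 kcal/mol; this step is one of the counted; it lies within that span. Turning to a further step of this class, to get the barrier in the conductor-like model of acetonitrile, add 3.7 kcal/mol to the one in the gas phase; the margin that goes with the estimate is 0.9 kcal/mol, the farthest that the span runs from its median; what the margin covers is the shift's spread among the counted steps, not a model's error. With this step's own numbers the rule reads 18.8 kcal/mol plus 3.7 kcal/mol, or 22.5 kcal/mol; computed in the conductor-like model of acetonitrile, the barrier is 22.9 kcal/mol, and that leaves 0.4 kcal/mol, inside the margin; the barrier in the gas phase, left as it is, lies 4.1 kcal/mol from the value computed in the conductor-like model of acetonitrile.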